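`N#CC/[CH:7]=[CH:2]/[CH2:5][B:6](Cl)Cl>>N#CC[C@H:7]([CH:2]=[CH2:5])[B:6](Cl)Cl`

`CC(C)O/[CH:7]=[CH:2]/[CH2:5][B:6](Cl)Cl>>CC(C)O[C@@H:7]([CH:2]=[CH2:5])[B:6](Cl)Cl`

As drawn, from left to right, either reaction is a 1,3-borotropic shift of an allylboron compound.

The cyanomethyl member and the isopropoxy member share one frame: a chain of three carbons, C7, C2 and C5, with a double bond between C7 and C2 and a boron atom, B6, on the end carbon C5. B6 bears two chlorines, and they stay on it from reactant to product. In both reactions the B6-C7 bond forms and the B6-C5 bond breaks, so boron changes ends of the chain and C2 is never bonded to it. The C5-C2 bond rises to a double bond and the C2-C7 bond drops to a single bond. C5 ends up as a methylene end.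

One group differs, and it sits on C7, the atom that gains the new bond to boron. In the cyanomethyl member, C7 bears a methylene group that ends in a cyano group, so the link to the chain runs through carbon. In the isopropoxy member, C7 bears an isopropyl group through an oxygen atom. Each product is a vinyl group on C7, and C7 also bears boron with its two chlorines, a hydrogen and the varied group. In the isopropoxy product, boron and oxygen share that carbon.

At 1.0 kcal/mol or less a gap counts as too close to call; both members' barriers are counted from the reactant at its lowest located minimum; the kind of energy and the level stay the same throughout: electronic energy, at B3LYP-D3(BJ)/def2-SVP; both media use one set of geometries, optimised in the gas phase.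

In the gas phase, the cyanomethyl member has a barrier of 24.7 kcal/mol and the isopropoxy member one of 29.4 kcal/mol: the cyanomethyl member has the lower barrier, by 4.7 kcal/mol.

The cyanomethyl member comes to a barrier of 22.1 kcal/mol in a conductor-like polarizable continuum model of acetonitrile, the isopropoxy member to one of 27.0 kcal/mol; between the two lies a gap of 4.9 kcal/mol, the cyanomethyl member being the lower.

Between the gas phase and the conductor-like model of acetonitrile the two barriers move by -2.6 kcal/mol (the cyanomethyl member) and -2.4 kcal/mol (the isopropoxy member); the gap, the isopropoxy member's barrier less the cyanomethyl member's, goes from +4.7 kcal/mol to +4.9 kcal/mol: a move of 0.2 kcal/mol.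

For the 130 pairs counted in this class, which 95 reactions make up, barriers move by 2.6 kcal/mol in the median, gaps by 0.3 kcal/mol, each taken without its sign; in eight of ten pairs the gap moves by 0.5 kcal/mol at most; where the gap is called in the gas phase, in 88 pairs, the order holds in the conductor-like model of acetonitrile in 82, turns in none and is too close to call in 6; the count takes in this pair too.

For a further pair of this class, carry the gap over from the gas phase to the conductor-like model of acetonitrile unchanged and allow 0.5 kcal/mol, which covers eight cases of ten; a single barrier is another matter: its median move, 2.6 kcal/mol, is at least twice the gap's, 0.3 kcal/mol; these numbers leave aside how near the continuum model comes to the truth.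

The gap of this pair moves by 0.2 kcal/mol, which lies within the 0.5 kcal/mol that covers eight cases of ten; the pair's order holds: the cyanomethyl member has the lower barrier in the gas phase and in the conductor-like model of acetonitrile.

How often such an estimate holds was counted on some computed cases of the class; for further cases it may hold less often.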